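Start with what the drawing shows. The reactant `[CH2:7]=[CH:2][CH2:13][O:10][c:8]1[cH:9][cH:11][cH:3][cH:6][c:5]1OC` is a benzene ring with two oxygen substituents on neighbouring carbons. C8 bears the allyloxy group through O10, and C5, right next to it, bears a methoxy group. The allyl chain runs from O10 through the methylene C13 and the middle carbon C2 out to the terminal methylene C7. In the product `[CH2:13]=[CH:2][CH2:7][C@@:5]1(OC)[CH:6]=[CH:3][CH:11]=[CH:9][C:8]1=[O:10]` the allyl group sits on C5, which now carries four substituents other than hydrogen: the methoxy group, the allyl group and two ring carbons. With its labels the whole change is `CO[c:5]1[c:8]([O:10][CH2:13][CH:2]=[CH2:7])[cH:9][cH:11][cH:3][cH:6]1>>CO[C@@:5]1([CH2:7][CH:2]=[CH2:13])[C:8](=[O:10])[CH:9]=[CH:11][CH:3]=[CH:6]1`.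

Two bonds carry the event. C5-C7 forms and O10-C13 breaks. Around them the drawn double bonds move: C8-O10 rises to a double bond, giving a ketone, C13-C2 rises to a double bond, and C2-C7 drops to a single bond. The six reacting atoms meet in a transition state of boat shape.

What would one expect from the structures alone? The forecaster reasoned that six electrons moving round a cyclic array would couple the two bond changes, so neither bond should run clearly before its partner. It expected a single pass over one hilltop, with no intermediate on the way. The forecaster judged that the product, a dienone with a quaternary carbon, should be less stable than the reactant, and it concluded that the transition state would therefore be late. The forecaster thought that the boat arrangement and the dearomatising nature of the shift would both add to the cost of the climb, and it set its guess for the barrier accordingly.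

Now to the computed path, taken from the ether end toward the ketone end. Two conventions are needed. For the energies, what follows is electronic energy at B3LYP-D3(BJ)/def2-SVP in the gas phase wherever nothing else is named, with each barrier counted from the minimum at the reactant end of the path. For the bonds, by bond order is meant the Wiberg bond order in the IAO basis.

Look at the ether bond and at the gap between C7 and the ring at the start of the stretch: 2% into the stretch of the path in which the bonds change, the electronic energy at B3LYP-D3(BJ)/def2-SVP in the gas phase stands at 11.8 kcal/mol above the minimum at the reactant end of the path; C5-C7 is 2.73 Å long (bond order 0.02), O10-C13 is 1.58 Å long (0.82).

The next thing to watch is which of the two bonds gives way and where. O10-C13 reaches half of its change at 32% of the stretch of the path in which the bonds change, whereas C5-C7 reaches half of its change at 70% of that stretch. On the matter of sequence, the blind forecast that the two bonds would change together along the path does not hold: along the path O10-C13 changes before C5-C7.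

Where is the top of the hill? The transition state lies at 59% of the stretch of the path in which the bonds change. At the summit the calculation has a barrier of 34.6 kcal/mol in electronic energy above the minimum at the reactant end of the path at B3LYP-D3(BJ)/def2-SVP in the gas phase. A single-point check on the same geometry yields a barrier of 41.9 kcal/mol in electronic energy above the minimum at the reactant end of the path at ωB97M-V/def2-TZVP//B3LYP-D3(BJ)/def2-SVP in the gas phase. The blind forecast of 40.0 kcal/mol for the barrier in electronic energy above the minimum at the reactant end of the path at B3LYP-D3(BJ)/def2-SVP in the gas phase was 5.4 kcal/mol too high. Regarding the position of the summit, the blind forecast that the transition state would be late does not hold: judged by how far the bond changes have come, the transition state is central.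

What remains is the ketone side, where the thing to look at is the new bond at the quaternary carbon and how distant the old ether oxygen has become: 98% into the stretch of the path in which the bonds change, the electronic energy at B3LYP-D3(BJ)/def2-SVP in the gas phase stands at 23.8 kcal/mol above the minimum at the reactant end of the path; C5-C7 is 1.69 Å long (bond order 0.83), O10-C13 is 2.65 Å long (0.02).

For the overall profile between these two ends, the blind forecast that the path would run in one stage holds: the path runs in one stage.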